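When a carbon with two bonds meets a silicon-hydrogen bond, which of the two new bonds on that carbon has come further at the transition state? The step as drawn is `C[O:7][C:9]Cl.c1ccc([SiH3:8])cc1>>C[O:7][C@@H:9](Cl)[SiH2:8]c1ccccc1`. As drawn, from left to right, this step is an insertion of a singlet carbene into the Si-H bond of a hydrosilane. Partner A is `C[O:7][C:9]Cl`, which bears O7 and C9, and partner B is `[SiH3:8]c1ccccc1`, which bears H8 and Si8. Partner A has C9 bonded to chlorine and to O7, and O7 carries a methyl group. Partner B has Si8 bonded to a phenyl ring and three hydrogens, H8 among them. In the product C9 holds chlorine, O7, Si8 and the former H8, and Si8 keeps the phenyl ring and two hydrogens. Two bonds form, C9-Si8 and C9-H8, and one breaks, Si8-H8. Does H8 travel from silicon to carbon in the same step that joins the two heavy atoms, and how far has each bond got at the saddle point? Which partner gives up electrons on the way?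

At the transition state the optimised structure has 2.07 Å for C9-Si8 and 1.78 Å for C9-H8 and 1.59 Å for Si8-H8 at the transition state. Partner B begins with an Si8-H8 distance of 1.49 Å at the reactant end of the path. The path ends with a C9-Si8 distance of 1.92 Å at the product end of the path and a C9-H8 distance of 1.11 Å. For how far each bond has come, charges are IAO charges and bond orders are Wiberg bond orders in the IAO basis, at B3LYP-D3(BJ)/def2-SVP. In the calculation, C9-Si8 has made 60% of its change in bond order at the transition state, and C9-H8 has made 34% of its change in bond order. Si8-H8 has made 41% of its change in bond order. Looking at C9 alone, at the transition state, C9-H8 is less advanced than C9-Si8, and the bond order of C9-H8 at the transition state, 0.32, is smaller than that of C9-Si8, 0.52. On average the three forming and breaking bonds stand at 45% of their change in bond order at the transition state. The transition state is central, and the path runs in one stage.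

Turning to the electrons, partner B has given up 0.05 e of charge at the transition state, and partner A has taken up 0.05 e of charge at the transition state. The computed charges at silicon are 0.62 e on Si8 at the reactant end of the path and 0.73 e on Si8 at the transition state.

What does the step cost, and where does it finish? Unless something else is named, an energy here is an electronic energy at ωB97X-D/def2-SVP on geometries from B3LYP-D3(BJ)/def2-SVP in the gas phase and a barrier is counted from the complex of the two partners. The calculation gives a barrier of 13.0 kcal/mol in electronic energy above the complex of the two partners at ωB97X-D/def2-SVP//B3LYP-D3(BJ)/def2-SVP in the gas phase. The step finishes with a reaction energy of -57.3 kcal/mol in electronic energy between the minima at the two ends of the path at ωB97X-D/def2-SVP//B3LYP-D3(BJ)/def2-SVP in the gas phase.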